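`c1ccc(O[C:1]([CH:4]=[C:2]=[O:9])=[O:7])cc1.C[C:5]#[CH:10]>>C[c:5]1[o:7][c:1](Oc2ccccc2)[cH:4][c:2](=[O:9])[cH:10]1`

`c1ccc(O[C:1]([CH:4]=[C:2]=[O:9])=[O:7])cc1.CO[C:5]#[CH:10]>>CO[c:5]1[o:7][c:1](Oc2ccccc2)[cH:4][c:2](=[O:9])[cH:10]1`

Taken from left to right as drawn, the one reaction is a [4+2] cycloaddition of an alpha-oxoketene with an alkyne to a 4H-pyran-4-one and so is the other.

A single group separates the two reactions: a methyl group in the methyl member, a methoxy group in the methoxy member. The left-hand side of each reaction holds two molecules. One is the same in both members: a phenyl ester whose carbon C1 is doubly bonded to O7 and also bears the phenoxy group and C4, with C4 doubly bonded to C2 and C2 doubly bonded to O9. The other is an alkyne with C5 triply bonded to C10 and a hydrogen on C10. The right-hand side of each reaction holds one molecule, built around a six-membered ring of C5, O7, C1, C4, C2 and C10. Two bonds form, O7-C5 and C2-C10, and no bond between labelled atoms breaks. O7-C1 drops to a single bond, and C4-C2 drops to a single bond. C1-C4 rises to a double bond. C5-C10 is drawn as a triple bond on the left-hand side and as a double bond on the right-hand side. The changed group stands on C5 on both sides, directly on an atom whose bonds change: on the left-hand side at the alkyne end opposite C10, on the right-hand side at the ring carbon bonded to O7 and C10. In the methoxy member, the oxygen of the group is the atom bonded to C5.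

Lower means more negative or less positive, and a lower member is named only where the two differ by more than 1.0 kcal/mol; one definition serves both members: right-hand side less left-hand side, taken between the separate, relaxed molecules of the two sides; gas phase and electronic energy are common to the four reaction energies; the same structures, those optimised at B3LYP-D3(BJ)/def2-SVP, are used at both levels.

At B3LYP-D3(BJ)/def2-SVP, -50.6 kcal/mol is computed as the reaction energy of the methyl member, -60.6 kcal/mol as that of the methoxy member; the methoxy member's reaction energy is the lower of the two, by 10.0 kcal/mol.

For the reaction energy at B3LYP-D3(BJ)/def2-TZVP the calculation returns -44.2 kcal/mol for the methyl member and -53.5 kcal/mol for the methoxy member; the two differ by 9.3 kcal/mol, with the methoxy member the lower.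

Subtracting the methyl member's reaction energy from the methoxy member's gives the energy of a formal exchange: the methoxy member's reaction forwards, the methyl member's backwards.

Between B3LYP-D3(BJ)/def2-SVP and B3LYP-D3(BJ)/def2-TZVP the shifts in reaction energy are +6.4 kcal/mol for the methyl member, +7.1 kcal/mol for the methoxy member; with its sign, the difference is -10.0 kcal/mol before and -9.3 kcal/mol after the change, 0.7 kcal/mol apart.

In this class, where 333 pairs of 229 reactions are counted, signs aside, the median is 7.8 kcal/mol for a reaction energy's shift and 0.3 kcal/mol for a difference's change, and 0.7 kcal/mol bounds the change in eight pairs out of ten; of 217 pairs with a lower member at B3LYP-D3(BJ)/def2-SVP, that member is still the lower at B3LYP-D3(BJ)/def2-TZVP in 210, the other one in none, and the call is too close in 7; that count includes this pair.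

Given a further pair from this class, no correction is applied: the difference at B3LYP-D3(BJ)/def2-SVP is taken over at B3LYP-D3(BJ)/def2-TZVP, and eight times out of ten that misses by 0.7 kcal/mol or less; of the 217 ranked pairs the ranking survives in 210; single reaction energies are shifted at least twice as much, 7.8 kcal/mol against 0.3 kcal/mol in the median; the 0.7 kcal/mol reflects how the differences scatter, not how accurate either level is.

This pair: a change of 0.7 kcal/mol in the difference, within the 0.7 kcal/mol that covers eight pairs in ten; and the methoxy member keeps the lower reaction energy from B3LYP-D3(BJ)/def2-SVP to B3LYP-D3(BJ)/def2-TZVP.

How often such an estimate holds was counted on some computed cases of the class; for further cases it may hold less often.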